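Let us look at what sits on the reacting atoms in `CC(C)/[CH:9]=[S+:4]/[O-:6].C[C:2](c1ccoc1)=[CH2:3]>>CC(C)[C@@H:9]1[S:4][O:6][CH2:3][C@@:2]1(C)c1ccoc1`. C9 carries an isopropyl group and one hydrogen, and it is joined to S4, which carries O6. C2 carries a methyl group and a furan ring, and its double-bond partner C3 is a bare methylene. We read two new bonds off the drawing: C9-C2 forms and O6-C3 forms. C9-S4 drops to a single bond, and C2-C3 drops to a single bond. The product holds a ring of five atoms, with sulfur bonded to oxygen. As drawn, from left to right, this step is a 1,3-dipolar cycloaddition of a sulfine (a thiocarbonyl oxide) to an alkene.

How high should the climb be? The forecaster reasoned that two branched ends meeting at C9 and C2 would raise the barrier. The forecaster argued that the furan ring would make the alkene a good match for the electrophilic carbon C9, and that this should favour the same pairing, but that last point is probably mistaken, since the furan ring should make C3, not C2, the more nucleophilic end of the alkene. The forecaster judged the bond from O6 to C3 to be easy. The forecaster assumed sulfines to be rather unreactive dipoles toward simple alkenes. A value for the barrier was guessed from these arguments.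

What about the whole step? The forecaster reasoned that two new sigma bonds would replace a weak carbon-sulfur pi bond and the partial multiple bonding between sulfur and oxygen. The forecaster expected the weak sulfur-oxygen single bond, the quaternary carbon beside a tertiary one and the lost furan conjugation to hold the gain back. The forecaster concluded that the step would run downhill, and that it would release less than an unhindered cycloaddition.

We need a convention before any number goes on the board: barriers are counted from the separated molecules; unless something else is named they are given in electronic energy, in the gas phase, at ωB97M-V/def2-TZVP//B3LYP-D3(BJ)/def2-SVP. On that footing the calculation finds a 21.7 kcal/mol barrier in electronic energy above the separated molecules at ωB97M-V/def2-TZVP//B3LYP-D3(BJ)/def2-SVP in the gas phase. On the height of the saddle point, the blind forecast of 22.0 kcal/mol for the barrier in electronic energy above the separated molecules at ωB97M-V/def2-TZVP//B3LYP-D3(BJ)/def2-SVP in the gas phase was 0.3 kcal/mol too high, which counts as a hit.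

The other starting point is the complex of the two partners. From that minimum we get a 27.7 kcal/mol barrier in electronic energy above the complex of the two partners at ωB97M-V/def2-TZVP//B3LYP-D3(BJ)/def2-SVP in the gas phase. How far apart do the two zeros lie? Counted from the complex of the two partners the barrier in electronic energy at B3LYP-D3(BJ)/def2-SVP in the gas phase is 9.7 kcal/mol higher than counted from the separated molecules. One caution: in a basis of this size each partner borrows the other's basis functions once the two are close, which lowers the complex and the transition state by a few kcal/mol against the separated molecules (basis-set superposition).

Now we keep the geometries as they stand and change only the level. With the saddle point and the minima on both sides kept as optimised at B3LYP-D3(BJ)/def2-SVP, the barrier in electronic energy above the separated molecules in the gas phase comes to 9.8 kcal/mol at B3LYP-D3(BJ)/def2-SVP, 9.4 kcal/mol at PBE0-D3(BJ)/def2-SVP, 18.4 kcal/mol at PBE0-D3(BJ)/def2-TZVP, 24.4 kcal/mol at ωB97X-D/def2-TZVP and 21.7 kcal/mol at ωB97M-V/def2-TZVP. We take the shifts one at a time. Set against B3LYP-D3(BJ)/def2-SVP, PBE0-D3(BJ)/def2-SVP//B3LYP-D3(BJ)/def2-SVP moves the barrier, counted from the separated molecules, by 0.4 kcal/mol, which counts as about the same, both in electronic energy in the gas phase. Next, set against B3LYP-D3(BJ)/def2-SVP, PBE0-D3(BJ)/def2-TZVP//B3LYP-D3(BJ)/def2-SVP raises the barrier, counted from the separated molecules, by 8.6 kcal/mol, both in electronic energy in the gas phase. Then, set against B3LYP-D3(BJ)/def2-SVP, ωB97X-D/def2-TZVP//B3LYP-D3(BJ)/def2-SVP raises the barrier, counted from the separated molecules, by 14.6 kcal/mol, both in electronic energy in the gas phase.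

Now we come to where the step leads. The step reaches a reaction energy of -31.6 kcal/mol in electronic energy between the separate, relaxed molecules of the two sides at ωB97M-V/def2-TZVP//B3LYP-D3(BJ)/def2-SVP in the gas phase. The blind forecast of -29.0 kcal/mol for the reaction energy in electronic energy between the separate, relaxed molecules of the two sides at ωB97M-V/def2-TZVP//B3LYP-D3(BJ)/def2-SVP in the gas phase was 2.6 kcal/mol too high. The path spans a reaction energy of -21.9 kcal/mol in electronic energy between the minima at the two ends of the path at ωB97M-V/def2-TZVP//B3LYP-D3(BJ)/def2-SVP in the gas phase. The same path spans a reaction energy of -25.1 kcal/mol in electronic energy between the minima at the two ends of the path at B3LYP-D3(BJ)/def2-SVP in the gas phase. The transition state computed for this step is the endo one. Endo and exo go by the alkene's methyl group here, and not by its aryl group.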